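In `CC(C)(C)[C:7]#[N+:9][CH2-:8].C1CC1[C:5]#[CH:4]>>CC(C)(C)[C:7]1=[N:9][CH2:8][C:5](C2CC2)=[CH:4]1` the nitrile ylide carries a tert-butyl group on C7 and two hydrogens on C8. The alkyne has a hydrogen on C4 and a cyclopropyl group on C5. The second member uses `[CH:4]#[C:5]c1cccs1`, with a 2-thienyl group on C5 as the one change. C7-C4 and C8-C5 are the two bonds that form. The product is a five-membered ring with one ring nitrogen. The varied group stands directly on an atom that gains a bond, and the tert-butyl group is the same in both members.

From these structures one would expect an electron-rich dipole, and one would expect the barrier to be lower the better the alkyne can accept electron density into its empty orbital. A 2-thienyl ring should conjugate directly with the triple bond and should lower that empty orbital. A cyclopropyl group was expected to be a weaker partner, with no low-lying empty orbital. The forecaster judged the difference to be almost entirely electronic. The forecaster concluded that the 2-thienyl member would have the lower barrier, and it guessed the size of the gap as well.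

Here the level is ωB97M-V/def2-TZVP//B3LYP-D3(BJ)/def2-SVP in the gas phase, energies are told in electronic energy and a barrier is measured from the separated molecules, save where something else is named. The blind forecast that the 2-thienyl member would have the lower barrier holds: the barrier in electronic energy above the separated molecules at ωB97M-V/def2-TZVP//B3LYP-D3(BJ)/def2-SVP in the gas phase for the cyclopropyl member, 9.0 kcal/mol, is higher than that for the 2-thienyl member, 7.9 kcal/mol. On the size of the gap, the blind forecast of 2.5 kcal/mol for the gap by which the 2-thienyl member would lie below the other, both barriers taken in electronic energy above the separated molecules at ωB97M-V/def2-TZVP//B3LYP-D3(BJ)/def2-SVP in the gas phase, came out 1.4 kcal/mol too large, which counts as a hit. In the calculation, the barrier in electronic energy above the separated molecules at ωB97M-V/def2-TZVP//B3LYP-D3(BJ)/def2-SVP in the gas phase of the 2-thienyl member lies 1.1 kcal/mol below that of the cyclopropyl member.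

What differs at the two transition states? The bond orders are of Wiberg's kind, in the IAO basis, at B3LYP-D3(BJ)/def2-SVP. Along the path, the transition state is early in both members. The group stands on C5. The bond to ask about next is C8-C5, the new bond at that atom. C8-C5 at the transition state of the 2-thienyl member, 2.65 Å, is longer than that bond at the transition state of the cyclopropyl member, 2.53 Å. The new bond at the terminal carbon is C7-C4, and C7-C4 at the transition state of the cyclopropyl member, 2.44 Å, is longer than that bond at the transition state of the 2-thienyl member, 2.35 Å. Read within the cyclopropyl member, C8-C5 at the transition state of the cyclopropyl member, 2.53 Å, is longer than C7-C4, 2.44 Å. In progress along the two bonds, at the transition state of the cyclopropyl member, C7-C4 and C8-C5 are about equally far along. Read within the 2-thienyl member, C8-C5 at the transition state of the 2-thienyl member, 2.65 Å, is longer than C7-C4, 2.35 Å. For the shares of bond order, the two members are about the same in the share of its change in bond order that C7-C4 has made and the share of its change in bond order that C8-C5 has made, all at the transition state. At the end of the step, the reaction energy in electronic energy between the separate, relaxed molecules of the two sides at ωB97M-V/def2-TZVP//B3LYP-D3(BJ)/def2-SVP in the gas phase for the cyclopropyl member, -96.7 kcal/mol, is higher than that for the 2-thienyl member, -98.7 kcal/mol. For the same pair, the barrier in electronic energy above the separated molecules at B3LYP-D3(BJ)/def2-SVP in the gas phase for the 2-thienyl member, 4.2 kcal/mol, is lower than that for the cyclopropyl member, 6.5 kcal/mol.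

Does the C8-C5 distance at the transition state go along with the barrier here?

In this pair the lower barrier in electronic energy above the separated molecules at ωB97M-V/def2-TZVP//B3LYP-D3(BJ)/def2-SVP in the gas phase goes with the longer C8-C5 distance at the transition state.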